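Three methyl groups sit on the carbon-carbon double bond of one molecule, and an amino group sits on the nitrogen end of the carbon-nitrogen double bond of the other, as drawn: `C[C:9](=[C:7](C)C)[NH2:6].N[N:8]=[CH2:2]>>[H]/[N:6]=[C:9](\C)[C:7](C)(C)[CH2:2][NH:8]N`. The steps classed with this one are steps that start from two molecules, taken from a public data set and computed anew; they share one pattern of bonds with it: a carbon-carbon bond forms, a hydrogen-nitrogen bond forms, a hydrogen-nitrogen bond breaks, a carbon-nitrogen single bond becomes a double bond, a carbon-carbon double bond becomes a single bond and a carbon-nitrogen double bond becomes a single bond. The sorting looks at the changing bonds and at which of them share an atom, at nothing beyond in the molecules; the members hold up to 10 non-hydrogen atoms.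

What are the two molecules? The first is a primary enamine: N6 carries two hydrogens, one of them H6, and stands on C9. C9 also bears one methyl group and is doubly bonded to C7, the carbon with two methyl groups. The second is the hydrazone of formaldehyde: its methylene end C2 is doubly bonded to N8, and N8 carries the amino group.

Which bonds change? C7-C2 forms and joins the two molecules. N6-H6 breaks and H6-N8 forms. C9-C7 drops to a single bond, C9-N6 rises to a double bond, and C2-N8 drops to a single bond.

Which atoms take part at the saddle point? C7, C2, N8, H6, N6 and C9 make up a ring of six atoms in the transition state.

What is new in the product? It is an open-chain imine with one hydrogen on N6, a carbon C7 with four carbon neighbours, and a hydrazine end at N8, which now bears the former H6.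

Electronic energies in the gas phase, barriers from the separated molecules; both levels on geometries from B3LYP-D3(BJ)/def2-SVP.

This step's barrier is 23.1 kcal/mol at M06-2X/def2-TZVP and 23.8 kcal/mol at ωB97M-V/def2-TZVP: it moves by +0.7 kcal/mol. Its class, 34 steps computed alike, has a median of +1.0 kcal/mol for that change, with eight of ten from 0.0 kcal/mol to +1.7 kcal/mol: this step lies inside that span. For a next step computed alike expect the barrier at ωB97M-V/def2-TZVP within 1.0 kcal/mol of its barrier at M06-2X/def2-TZVP plus the class's median: it held in eight of ten or more of these steps. Left as it stands, this step's 23.1 kcal/mol at M06-2X/def2-TZVP lies 0.7 kcal/mol from its barrier at ωB97M-V/def2-TZVP; the sum with the median, 24.1 kcal/mol, is 0.3 kcal/mol off, within the allowance. The 34 steps counted include this step.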